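`COc1ccccc1[C:3]1=[CH:8][CH:9]=[CH:2][C@@:7]1(C)[CH:1]=O`

On the five-membered carbon ring of the reactant, a formyl group and a methyl group share the ring carbon C7, and a methoxyphenyl group, its methoxy group ortho to the ring bond, sits on the neighbouring ring carbon C3. The reaction as drawn is `COc1ccccc1[C:3]1=[CH:8][CH:9]=[CH:2][C@@:7]1(C)[CH:1]=O>>COc1ccccc1[C@:3]1([CH:1]=O)[CH:8]=[CH:9][CH:2]=[C:7]1C`. The step drawn here, read from left to right, is a [1,5]-sigmatropic shift of an acyl group around a cyclopentadiene ring. The ring of the reactant runs through C3, C8, C9, C2 and C7. C7 is its one saturated member: a quaternary carbon bonded to C3, C2, the methyl carbon and the formyl carbon C1. The two ring double bonds are C3-C8 and C9-C2, joined through the single bond C8-C9, so the diene runs from C3 to C2 and both of its ends are bonded to C7. C3, at one end, carries the methoxyphenyl group; C2, at the other end, carries one hydrogen, as do C8 and C9. The formyl carbon C1 carries a hydrogen and the carbonyl oxygen, and its one bond to the ring is C1-C7. Between the two structures one bond breaks and one forms: C1-C7 breaks and C1-C3 forms, and C1 keeps its hydrogen and its oxygen. Four ring bonds change in the same step: C3-C8 drops to a single bond, C9-C2 drops to a single bond, C8-C9 rises to a double bond and C7-C2 rises to a double bond. In the product `COc1ccccc1[C@:3]1([CH:1]=O)[CH:8]=[CH:9][CH:2]=[C:7]1C`, C3 is the quaternary carbon, bearing the formyl and methoxyphenyl groups, and C7 is an alkene carbon bearing the methyl group. The one stereocentre as drawn is C7 in the reactant and C3 in the product. Gas phase, electronic energies, barriers from the reactant at its lowest located minimum; the geometries come from B3LYP-D3(BJ)/def2-SVP. This step's barrier reads 16.9 kcal/mol at B3LYP/def2-SVP and 17.7 kcal/mol at B3LYP-D3(BJ)/def2-SVP, a move by +0.8 kcal/mol. The 60 steps of its class computed alike show +0.3 kcal/mol in the median for that change, eight of ten between -0.4 kcal/mol and +1.2 kcal/mol: this step lies inside that span. A small median move, +0.3 kcal/mol: on a next step of this class computed alike allow for 0.9 kcal/mol around the barrier at B3LYP/def2-SVP with the median added: so near the sum came to the barrier at B3LYP-D3(BJ)/def2-SVP in eight of ten or more of these steps. Tried on this step: 17.2 kcal/mol expected, 17.7 kcal/mol found at B3LYP-D3(BJ)/def2-SVP: off by 0.5 kcal/mol, inside the allowance.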